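`[CH2:7]=[S+:5][O-:4].FC(F)[C:9]1=[CH:1]CCC1`

On the drawing, the ring alkene has two different ends. C9 carries a difluoromethyl group and C1 carries a single hydrogen, and both belong to a five-membered carbon ring. The other partner is a small chain of three atoms: a methylene end, C7, double-bonded to a positively charged sulfur, S5, which carries a negatively charged oxygen, O4.

The reaction as drawn is `[CH2:7]=[S+:5][O-:4].FC(F)[C:9]1=[CH:1]CCC1>>FC(F)[C@:9]12CCC[C@H:1]1[CH2:7][S:5][O:4]2`. The step drawn here, read from left to right, is a 1,3-dipolar cycloaddition of a sulfine (a thiocarbonyl oxide) to an alkene. The bonds C7-C1 and O4-C9 form, so C7, S5, O4, C9 and C1 close into a ring of five atoms, fused to the carbon ring. C9 ends up with four neighbours other than hydrogen, among them the difluoromethyl group.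

From the structures one would expect a barrier above that of the parent addition of a sulfine to ethylene. The forecaster reasoned that building a quaternary centre at C9 next to the difluoromethyl group would cost something in the transition state. The forecaster thought the group would also pull electron density from the alkene and make it a weaker nucleophile toward the dipole carbon. Two sigma bonds in place of two pi bonds should make the step strongly downhill. The forecaster expected the weak sulfur-oxygen single bond and the fused skeleton to trim that exothermicity.

Now for the height of the climb. Unless something else is named, an energy here is an electronic energy at ωB97M-V/def2-TZVP on geometries from B3LYP-D3(BJ)/def2-SVP in the gas phase, and a barrier is counted from the separated molecules. The calculation finds a barrier in electronic energy above the separated molecules at ωB97M-V/def2-TZVP//B3LYP-D3(BJ)/def2-SVP in the gas phase that comes to 16.9 kcal/mol. On that height, the blind forecast of 21.0 kcal/mol for the barrier in electronic energy above the separated molecules at ωB97M-V/def2-TZVP//B3LYP-D3(BJ)/def2-SVP in the gas phase lies 4.1 kcal/mol over the calculated value.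

A chemist planning a reaction wants to see past the bare electronic energy, so the other kinds of energy come next, one at a time. With the vibrations at their lowest level, the saddle point shows a barrier in electronic energy with zero-point energy above the separated molecules at ωB97M-V/def2-TZVP//B3LYP-D3(BJ)/def2-SVP in the gas phase that comes to 18.5 kcal/mol. The enthalpy count brings a barrier in enthalpy above the separated molecules at ωB97M-V/def2-TZVP//B3LYP-D3(BJ)/def2-SVP in the gas phase that comes to 17.7 kcal/mol. The free-energy count has a barrier in free energy (harmonic, 1 atm) above the separated molecules at ωB97M-V/def2-TZVP//B3LYP-D3(BJ)/def2-SVP in the gas phase that comes to 31.9 kcal/mol. The low modes get their own treatment in a barrier in free energy (low modes after Grimme, 1 atm) above the separated molecules at ωB97M-V/def2-TZVP//B3LYP-D3(BJ)/def2-SVP in the gas phase that comes to 31.9 kcal/mol. The standard state is the reference concentration at which every dissolved species is counted when a free energy is quoted. On the molar footing, the saddle point stands at a barrier in free energy (harmonic, 1 M) above the separated molecules at ωB97M-V/def2-TZVP//B3LYP-D3(BJ)/def2-SVP in the gas phase that comes to 30.0 kcal/mol.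

Then there is the question of where the count begins. Counted from the complex of the two partners the barrier in electronic energy at B3LYP-D3(BJ)/def2-SVP in the gas phase is 8.1 kcal/mol higher than counted from the separated molecules. Keep basis-set superposition in mind: with a double-zeta basis, partners that sit close use each other's basis functions, so the complex and the saddle point both come out a few kcal/mol too low relative to the separated molecules. From the complex, the calculation has a barrier in electronic energy above the complex of the two partners at ωB97M-V/def2-TZVP//B3LYP-D3(BJ)/def2-SVP in the gas phase that comes to 21.5 kcal/mol. The free-energy version from that same complex is a barrier in free energy (harmonic, 1 M) above the complex of the two partners at ωB97M-V/def2-TZVP//B3LYP-D3(BJ)/def2-SVP in the gas phase that comes to 25.6 kcal/mol.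

That leaves the place where the step leads. The path has a -34.6 kcal/mol reaction energy in electronic energy between the minima at the two ends of the path at ωB97M-V/def2-TZVP//B3LYP-D3(BJ)/def2-SVP in the gas phase. The geometry method shows a -40.9 kcal/mol reaction energy in electronic energy between the minima at the two ends of the path at B3LYP-D3(BJ)/def2-SVP in the gas phase. The two sides have a -41.0 kcal/mol reaction energy in electronic energy between the separate, relaxed molecules of the two sides at ωB97M-V/def2-TZVP//B3LYP-D3(BJ)/def2-SVP in the gas phase. The blind forecast of -24.0 kcal/mol for the reaction energy in electronic energy between the separate, relaxed molecules of the two sides at ωB97M-V/def2-TZVP//B3LYP-D3(BJ)/def2-SVP in the gas phase lies 17.0 kcal/mol over the calculated value.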